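Note to self: start with what sits on and next to the reacting atoms in the drawing: `O=c1o[cH:1][cH:6][cH:2][cH:9]1.CC[C:7](C=O)=[CH2:3]>>CC[C@:7]1(C=O)[C@@H:1]2OC(=O)[C@@H:9]([CH:2]=[CH:6]2)[CH2:3]1`. The step drawn here, read from left to right, is a Diels-Alder reaction of a 2-pyrone with an alkene.

On the left stands the pyrone, a six-membered unsaturated lactone. C1 carries one hydrogen and is bonded to the ring oxygen. C9 carries one hydrogen and is bonded to the lactone carbonyl carbon. C6 and C2 lie between them, each with one hydrogen. The partner is an alkene: C7 carries an ethyl group and a formyl group, and C3 is a methylene end. On the right stands a single bridged bicyclic lactone. C9-C3 forms and C1-C7 forms, two new bonds, and no bond breaks as drawn. C3-C7 drops to a single bond. C9-C2 and C6-C1 each drop to a single bond, and C2-C6 rises to a double bond. C1, C6, C2, C9, C3 and C7 now make up a carbocycle, and the oxygen and carbonyl carbon of the lactone bridge C1 and C9. C7 has four carbon neighbours: the ethyl group, the formyl group, C1 and C3. C3 is a methylene link between C7 and C9.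

The geometries come from B3LYP-D3(BJ)/def2-SVP and stay the same at both levels; reaction energies are differences between the separate, relaxed molecules of the two sides; the energies are electronic, in the gas phase. The reaction energy of this step is -22.6 kcal/mol at M06-2X/def2-TZVP, -26.5 kcal/mol at ωB97M-V/def2-TZVP: a shift of -3.9 kcal/mol. Among the 317 steps counted for this class, the shift has a median of -4.1 kcal/mol, eight of ten from -4.7 kcal/mol to -3.5 kcal/mol; this step is among those counted and lies inside that span. For a further step of this class, the estimate of the reaction energy at ωB97M-V/def2-TZVP is the value at M06-2X/def2-TZVP less 4.1 kcal/mol, allowing 0.6 kcal/mol (how far that span reaches from its median); what the margin covers is the shift's spread among the counted steps, not the error of either level. For this step the rule yields -22.6 kcal/mol less 4.1 kcal/mol, that is -26.7 kcal/mol, against -26.5 kcal/mol at ωB97M-V/def2-TZVP, 0.2 kcal/mol away, inside the margin.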